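The phenyl member: `c1ccc([C:6]([O:5][CH2:2][CH:4]=[CH2:9])=[S:7])cc1>>c1ccc([C:6](=[O:5])[S:7][CH2:9][CH:4]=[CH2:2])cc1`. The trifluoromethyl member: `FC(F)(F)[C:6]([O:5][CH2:2][CH:4]=[CH2:9])=[S:7]>>FC(F)(F)[C:6](=[O:5])[S:7][CH2:9][CH:4]=[CH2:2]`. Read from left to right, both reactions drawn here are of one class: each is a [3,3] rearrangement of an O-allylic thiono compound to the S-allylic thiolo compound, drawn as one step.

The two structures differ at one position: C6 bears a phenyl ring in the phenyl member and a trifluoromethyl group in the trifluoromethyl member. Everything else in the two reactants is the same. In each, C6 is double-bonded to S7 and singly bonded to O5, and O5 carries an allyl chain through C2, with the chain's double bond between C4 and C9. In both members, S7-C9 forms and O5-C2 breaks in the same step. As drawn, C6-O5 rises to a double bond and S7-C6 drops to a single bond, while C2-C4 rises to a double bond and C4-C9 drops to a single bond. The reacting atoms O5, C2, C4, C9, S7 and C6 form a ring of six atoms. The varied group stands outside this ring, attached directly to C6. C6 itself neither gains nor loses a neighbouring atom, but it is bonded to both O5 and S7, the atoms at which a bond breaks and a bond forms. Each product is a thiolo compound in which the allyl chain is bound to S7 through C9, and C6 retains the phenyl ring or the trifluoromethyl group of its reactant.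

At 1.0 kcal/mol or less a gap counts as too close to call; no structure is optimised anew for the other kind of energy: geometries and harmonic frequencies are those of B3LYP-D3(BJ)/def2-SVP; the two barriers have the same kind of zero: the reactant at its lowest located minimum; the level and the medium stay the same throughout: B3LYP-D3(BJ)/def2-SVP, in the gas phase; the free energies are for 298.15 K, each molecule taken as an ideal gas at 1 atm. In electronic energy the calculation gives 28.3 kcal/mol for the phenyl member and 24.7 kcal/mol for the trifluoromethyl member: the two lie 3.6 kcal/mol apart, and the trifluoromethyl member has the lower barrier. In free energy the barrier is 28.1 kcal/mol for the phenyl member and 24.8 kcal/mol for the trifluoromethyl member: the two lie 3.3 kcal/mol apart, and the trifluoromethyl member has the lower barrier. From electronic energy to free energy the phenyl member's barrier moves by -0.2 kcal/mol and the trifluoromethyl member's by +0.1 kcal/mol; the trifluoromethyl member's barrier less the phenyl member's makes a gap of -3.6 kcal/mol before the change and of -3.3 kcal/mol after, a move of 0.3 kcal/mol. Among 143 counted pairs that 121 reactions of the class form, by size, the median move is 0.8 kcal/mol for a barrier and 0.5 kcal/mol for a gap, and eight gaps of ten move by 1.1 kcal/mol or less; where the gap is called in electronic energy, in 79 pairs, the order holds in free energy in 61, turns in none and is too close to call in 18; this pair is one of those counted. Turning to a further pair of the class, take the gap in electronic energy as the estimate of the gap in free energy, usually to within 1.1 kcal/mol; against a gap's 0.5 kcal/mol, a barrier's own median move is 0.8 kcal/mol: more, but not twice as much; these numbers leave aside how near the harmonic treatment comes to the truth. Worked on this pair: a move of 0.3 kcal/mol, within the allowance of 1.1 kcal/mol; the order of the two holds, with the trifluoromethyl member the lower in electronic energy as in free energy.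

How often such an estimate holds was counted on some computed cases of the class; for further cases it may hold less often.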